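`Br[c:3]1o[cH:9][cH:7][cH:2]1.Fc1cccc([CH:4]=[O:6])c1`

Bromine sits on C3, and C3 is also bonded to the ring oxygen and to C2 of the five-membered ring. C9, on the other side of that ring oxygen, carries a hydrogen and is bonded to C7. In the other molecule, C4 carries a hydrogen, a benzene ring with a fluorine on it, and a double bond to O6. Written with its labels, the step is `Br[c:3]1o[cH:9][cH:7][cH:2]1.Fc1cccc([CH:4]=[O:6])c1>>Fc1cccc([C@H:4]2[C@@:3]3(Br)O[C@H:9]([CH:7]=[CH:2]3)[O:6]2)c1`.

As drawn, from left to right, this step is a hetero-Diels-Alder reaction of a diene with a heterodienophile.

C3-C4 is a new bond and C9-O6 is a new bond. C2-C7 rises to a double bond, while C3-C2 drops to a single bond, C7-C9 drops to a single bond and C4-O6 drops to a single bond. The transition state has the exo shape, and its reacting atoms form a ring of six atoms.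

How high is the saddle point on this route? And does one number describe that height, or do several correct numbers belong to it?

A height needs a convention. Energies are given in electronic energy at ωB97M-V/def2-TZVP//B3LYP-D3(BJ)/def2-SVP in the gas phase and a barrier is counted from the separated molecules, unless something else is named. This saddle point has a barrier that comes to 24.6 kcal/mol in electronic energy above the separated molecules at ωB97M-V/def2-TZVP//B3LYP-D3(BJ)/def2-SVP in the gas phase.

Where does that count start? Two partners offer two zeros: the separated molecules and the complex that they form. The other count gives the same saddle point a barrier that comes to 29.9 kcal/mol in electronic energy above the complex of the two partners at ωB97M-V/def2-TZVP//B3LYP-D3(BJ)/def2-SVP in the gas phase.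

How far apart do the two zeros lie? Counted from the complex of the two partners the barrier in electronic energy at B3LYP-D3(BJ)/def2-SVP in the gas phase is 7.2 kcal/mol higher than counted from the separated molecules. The depth of the complex is no sharp number here: in a double-zeta basis close partners borrow each other's basis functions, and that lowers both the complex and the transition state by a few kcal/mol against the separated molecules.

Does the number move when the structures stay and only the method for the energy changes? Level after level on the same structures (the saddle point and the minima on both sides, from B3LYP-D3(BJ)/def2-SVP), the barrier in electronic energy above the separated molecules in the gas phase reads 23.9 kcal/mol at B3LYP-D3(BJ)/def2-SVP, 27.3 kcal/mol at B3LYP-D3(BJ)/def2-TZVP, 22.3 kcal/mol at M06-2X/6-31G(d), 22.6 kcal/mol at PBE0-D3(BJ)/def2-TZVP and 24.6 kcal/mol at ωB97M-V/def2-TZVP.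

Each shift can also be read on its own. With B3LYP-D3(BJ)/def2-SVP as the reference, B3LYP-D3(BJ)/def2-TZVP//B3LYP-D3(BJ)/def2-SVP gives a barrier, counted from the separated molecules, that is 3.4 kcal/mol higher, in electronic energy in the gas phase. In the same way, with B3LYP-D3(BJ)/def2-SVP as the reference, M06-2X/6-31G(d)//B3LYP-D3(BJ)/def2-SVP gives a barrier, counted from the separated molecules, that is 1.6 kcal/mol lower, in electronic energy in the gas phase. Likewise, with B3LYP-D3(BJ)/def2-SVP as the reference, PBE0-D3(BJ)/def2-TZVP//B3LYP-D3(BJ)/def2-SVP gives a barrier, counted from the separated molecules, that is 1.3 kcal/mol lower, in electronic energy in the gas phase.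

What does a surrounding medium do to the count? At B3LYP-D3(BJ)/def2-SVP, in electronic energy, a conductor-like polarizable continuum model of acetonitrile in place of the gas phase moves the barrier, counted from the separated molecules, by 0.3 kcal/mol: the two values count as about the same; at B3LYP-D3(BJ)/def2-SVP, in electronic energy, the SMD (solvation model based on density) continuum model of acetonitrile in place of the gas phase moves the barrier, counted from the separated molecules, by 0.1 kcal/mol: the two values count as about the same.

The other medium comes next. At B3LYP-D3(BJ)/def2-SVP, in electronic energy, a conductor-like polarizable continuum model of toluene in place of the gas phase moves the barrier, counted from the separated molecules, by 0.1 kcal/mol: the two values count as about the same; at B3LYP-D3(BJ)/def2-SVP, in electronic energy, the SMD (solvation model based on density) continuum model of toluene in place of the gas phase moves the barrier, counted from the separated molecules, by 0.6 kcal/mol: the two values count as about the same.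

Where does the step lead?

The step has a 14.5 kcal/mol reaction energy in electronic energy between the minima at the two ends of the path at B3LYP-D3(BJ)/def2-SVP in the gas phase.

The path shows a 6.9 kcal/mol reaction energy in electronic energy between the minima at the two ends of the path at ωB97M-V/def2-TZVP//B3LYP-D3(BJ)/def2-SVP in the gas phase.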